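What are the two sides of the step `CC(C)[C:5]#[N+:3][CH-:4]/[CH:2]=[N:8]/C>>CC(C)[c:5]1[n:8](C)[cH:2][cH:4][n:3]1`, and which bonds change between them? An isopropyl group sits on C5 and a methyl group on N8, and C2 and C4 each carry one hydrogen. As drawn, from left to right, this step is a ring closure of a C-imidoyl nitrile ylide to an imidazole. The left side is an open chain: C5 is triply bonded to N3, N3 is bonded to C4, C4 to C2, and C2 is doubly bonded to N8. This chain carries a formal plus charge on N3 and a formal minus charge on C4. The right side is a neutral imidazole, a five-membered ring with two nitrogens. The one new bond is C5-N8, which closes the ring, and the drawing shows no bond lost between any two atoms. In the Kekulé form of the product, C4-C2 rises to a double bond. C2-N8 drops to a single bond. C5-N3 drops from a triple to a double bond. N8 now has three carbon neighbours, and C5 stands between the two nitrogens. Each reaction energy is taken between the reactant and the product, each at its lowest located minimum; the geometries come from B3LYP-D3(BJ)/def2-SVP and stay the same at both levels; the energies are electronic, in the gas phase. This step's reaction energy reads -58.2 kcal/mol at B3LYP-D3(BJ)/def2-SVP and -65.8 kcal/mol at ωB97M-V/def2-TZVP: a shift of -7.6 kcal/mol. In this class, with 77 steps counted, the shift has a median of -7.2 kcal/mol, eight of ten from -8.3 kcal/mol to -6.1 kcal/mol; this step is among those counted and lies inside that span. For a further step in this class, its reaction energy at B3LYP-D3(BJ)/def2-SVP less 7.2 kcal/mol stands for the one at ωB97M-V/def2-TZVP, with a margin of 1.1 kcal/mol, as far as that span reaches from the median; the margin is on the shift between the two levels alone, not on how accurate either level is. For this step the rule yields -58.2 kcal/mol less 7.2 kcal/mol, that is -65.4 kcal/mol; the calculation at ωB97M-V/def2-TZVP has -65.8 kcal/mol, 0.4 kcal/mol away, inside the margin; the rule aside, 7.6 kcal/mol separates the value at B3LYP-D3(BJ)/def2-SVP from the value at ωB97M-V/def2-TZVP.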